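The question: how high is the barrier of this step, how long are its two changing bonds at the transition state, and where on the path does that transition state stand?

The forecaster saw the structures, the bonds that change, the level and the medium, and it saw no number of the calculation. The step as drawn is `c1ccc(-c2c[c:1]([O:10][CH2:11][CH:3]=[CH2:7])[cH:6][cH:8][cH:5]2)nc1>>C1=C(c2ccccn2)[CH:5]=[CH:8][C@@H:6]([CH2:7][CH:3]=[CH2:11])[C:1]1=[O:10]`. As drawn, from left to right, this step is a Claisen-type [3,3]-sigmatropic rearrangement of an allyl vinyl or allyl aryl ether, sulfide or amine.

In the reactant an allyl chain of C11, C3 and C7 hangs on O10, and O10 sits on the ring carbon C1. C6 is a ring neighbour of C1, and the pyridyl group stands on the ring carbon para to C6. C6-C7 forms and O10-C11 breaks, which moves the chain from the oxygen to C6, now bound through C7. In the drawn product C1-O10 rises to a double bond, C11-C3 rises to a double bond, C3-C7 drops to a single bond and C6-C1 drops to a single bond.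

The forecaster reasoned that the main cost would be the loss of the benzene ring, which would give way to a linearly conjugated dienone. It thought the pyridyl group would give some stabilization at the ring, and it thought the unsubstituted alkene would give no further help. It concluded that the barrier should exceed that of an ordinary allyl vinyl ether. For the transition state it expected a stretched carbon-oxygen bond and a forming carbon-carbon bond that would still be long. It reasoned that the forming bond should be somewhat shorter in this ring case than in an aliphatic analogue. The forecaster judged that both bonds would be partly made or broken and that the transition state would be central.

Now the calculation. The setting, unless another is named: free energy (low modes after Grimme, 1 atm), ωB97X-D/def2-TZVP//B3LYP-D3(BJ)/def2-SVP, the gas phase, with a barrier measured from the minimum at the reactant end of the path. For the climb, with the saddle point and the minima on both sides kept as optimised at B3LYP-D3(BJ)/def2-SVP, the barrier in free energy (low modes after Grimme, 1 atm) above the minimum at the reactant end of the path in the gas phase comes to 33.1 kcal/mol at B3LYP-D3(BJ)/def2-SVP, 31.4 kcal/mol at B3LYP-D3(BJ)/6-31G(d), 31.1 kcal/mol at B3LYP-D3(BJ)/def2-TZVP, 37.5 kcal/mol at ωB97X-D/6-311+G(d,p) and 39.0 kcal/mol at ωB97X-D/def2-TZVP. The blind forecast of 34.0 kcal/mol for the barrier in free energy (low modes after Grimme, 1 atm) above the minimum at the reactant end of the path at ωB97X-D/def2-TZVP//B3LYP-D3(BJ)/def2-SVP in the gas phase proved 5.0 kcal/mol too low. The balance of the step is an 8.8 kcal/mol reaction energy between the minima at the two ends of the path, in free energy (low modes after Grimme, 1 atm) at ωB97X-D/def2-TZVP//B3LYP-D3(BJ)/def2-SVP in the gas phase.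

The saddle point itself has a single imaginary frequency of 388i cm-1. Its reacting ring is a chair: the six atoms C1, O10, C11, C3, C7 and C6 lie roughly as in the chair form of cyclohexane, not as in its boat form.

For the forming bond the optimised structures give C6-C7 measuring 1.56 Å at the product end of the path and C6-C7 measuring 2.20 Å at the transition state. The forecast of 2.20 Å for C6-C7 proved exactly right, which counts as a hit. Across the path the breaking bond shows O10-C11 measuring 1.42 Å at the reactant end of the path, then O10-C11 measuring 2.12 Å at the transition state. The forecast of 1.95 Å for O10-C11 proved 0.17 Å too short.

How far have the bonds come? The charges are IAO charges and the bond orders are of Wiberg's kind, in the IAO basis, at B3LYP-D3(BJ)/def2-SVP. The saddle point has a C6-C7 bond order of 0.37 at the transition state and an O10-C11 bond order of 0.30. Around these two stand a C1-O10 bond order of 1.44, a C11-C3 bond order of 1.51 and a C3-C7 bond order of 1.42. On the ring carbons the computed structure has a C6-C1 bond order of 1.17, a C6-C8 bond order of 1.25 and a C8-C5 bond order of 1.60.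

Charge moves on the same path. The oxygen begins the path as O10 with a charge of -0.33 e at the reactant end of the path and reaches O10 with a charge of -0.45 e at the transition state. The allyl end bound to it begins as C11 with a charge of -0.04 e at the reactant end of the path and reaches C11 with a charge of -0.15 e at the transition state.

Put as progress, C6-C7 stands at 40% of its change in bond order, and O10-C11 stands at 69% of its change in bond order. Over both bonds, the two forming and breaking bonds have made 54% of their change in bond order on average, with a synchronicity of 0.73 at the transition state. In the motion across the barrier, C6-C7 makes up 50% of the stretching of the two forming and breaking bonds in the imaginary mode, and O10-C11 makes up 50% of the stretching of the two forming and breaking bonds in the imaginary mode. At the transition state, O10-C11 is further along than C6-C7. As for the sequence, along the path O10-C11 changes before C6-C7. The path has a single stage. On its position: the blind forecast that the transition state would be central holds: the transition state is central.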